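Student: I have a tetrazole step here and I want to know how far its barrier depends on the kind of calculation behind it; can you take me through it?

Tutor: Look at the groups on the reacting atoms in the step as drawn: `CC(C)Oc1ccccc1-[c:5]1[n:8][n:4][n:3](C)[n:1]1>>CC(C)Oc1ccccc1[C:5]#[N+:1][N-:3]C.[N:8]#[N:4]`. The step drawn here, read from left to right, is a loss of dinitrogen from a 2,5-disubstituted tetrazole to a nitrile imine.

The reactant has one five-membered ring of one carbon and four nitrogens, and you walk round it as C5, N8, N4, N3, N1 and back to C5. Two of those ring atoms carry substituents. C5 bears a benzene ring, and on that benzene ring the carbon next to the point of attachment carries an isopropoxy group, an oxygen joined to a carbon with two methyl groups. N3 bears a single methyl group. N8, N4 and N1 carry no substituent. So the two substituted ring atoms, C5 and N3, have N1 between them on one side of the ring and the pair N8 and N4 on the other.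

Now the changes. Two ring bonds break: C5-N8 and N3-N4. N8 and N4 leave the ring as a unit, still joined to each other, and that unit is dinitrogen, `[N:8]#[N:4]`, in which N4-N8 is a triple bond. The ring is gone. What remains is the open chain `C[N-:3][N+:1]#[C:5]c1ccccc1OC(C)C`: C5 keeps its benzene ring and now bears a triple bond to N1, N1 carries a formal positive charge, and N3, with its methyl group, is joined to N1 and carries a formal negative charge.

Geometries from B3LYP-D3(BJ)/def2-SVP; on them electronic energies in the gas phase, barriers from the reactant at its lowest located minimum. This step's barrier reads 41.5 kcal/mol at B3LYP-D3(BJ)/def2-SVP and 48.9 kcal/mol at ωB97M-V/def2-TZVP, a move by +7.4 kcal/mol. In its class, 171 steps computed alike, the same change comes to +7.9 kcal/mol in the median and to between +7.0 kcal/mol and +9.0 kcal/mol in eight of ten: this step lies inside that span. For a next step of this class computed alike: add the class's median to the barrier at B3LYP-D3(BJ)/def2-SVP and allow for 1.1 kcal/mol: in eight of ten or more of these steps the sum lay that near the barrier at ωB97M-V/def2-TZVP. On this step itself 41.5 kcal/mol with the median added gives 49.4 kcal/mol, 0.5 kcal/mol from the 48.9 kcal/mol at ωB97M-V/def2-TZVP: within that allowance; without the median added the miss is 7.4 kcal/mol; this step is one of the 171 steps counted.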